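Which groups sit on the reacting atoms of `Fc1c(F)c(F)c([N:1]=[N+:4]=[N-:8])c(F)c1F.N#C[C:2](C#N)=[CH2:5]>>N#C[C:2]1(C#N)[N:8]=[N:4][N:1](c2c(F)c(F)c(F)c(F)c2F)[CH2:5]1`? N1 bears a pentafluorophenyl ring, C2 bears two cyano groups, and C5 is a methylene end. The bonds N1-C5 and N8-C2 form. The product holds a five-membered ring. The step drawn here, read from left to right, is a 1,3-dipolar cycloaddition of an azide to an alkene.

What should the structures promise for the climb? The forecaster reasoned that the two cyano groups would make the alkene strongly electron-poor. It expected the pentafluorophenyl ring to temper the donor strength of the azide somewhat and to ease its bending at N4. So the barrier should stand beneath that of an unactivated alkene. For the reaction energy, the forecaster reasoned that two pi bonds would be traded for two sigma bonds. It expected the lost conjugation between the cyano groups and the alkene to cost something, but it expected a downhill step all the same.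

How high is the barrier, then? The level is ωB97M-V/def2-TZVP//B3LYP-D3(BJ)/def2-SVP in the gas phase, the energies are given in electronic energy and a barrier is counted from the separated molecules, unless something else is named. The azide and the alkene face a 16.0 kcal/mol barrier above the separated molecules, in electronic energy at ωB97M-V/def2-TZVP//B3LYP-D3(BJ)/def2-SVP in the gas phase. The blind forecast of 12.0 kcal/mol for the barrier in electronic energy above the separated molecules at ωB97M-V/def2-TZVP//B3LYP-D3(BJ)/def2-SVP in the gas phase lies 4.0 kcal/mol under the calculated value.

Does the number depend on where the count begins? The two partners can also start from the complex that they form, and the same saddle point then carries a 21.9 kcal/mol barrier above the complex of the two partners, in electronic energy at ωB97M-V/def2-TZVP//B3LYP-D3(BJ)/def2-SVP in the gas phase. How far apart do the two zeros lie? Counted from the complex of the two partners the barrier in electronic energy at B3LYP-D3(BJ)/def2-SVP in the gas phase is 8.1 kcal/mol higher than counted from the separated molecules. The depth of the complex is no sharp number here: in a double-zeta basis close partners borrow each other's basis functions, and that lowers both the complex and the transition state by a few kcal/mol against the separated molecules.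

What happens when the structures stay fixed and the method changes? One set of structures, the saddle point and the minima on both sides as optimised at B3LYP-D3(BJ)/def2-SVP, gives a barrier in electronic energy above the separated molecules in the gas phase of 11.0 kcal/mol at B3LYP-D3(BJ)/def2-SVP, 16.8 kcal/mol at B3LYP/6-31G(d), 13.5 kcal/mol at PBE0-D3(BJ)/def2-TZVP and 16.0 kcal/mol at ωB97M-V/def2-TZVP. Two shifts put that spread another way. In electronic energy in the gas phase, the change from B3LYP-D3(BJ)/def2-SVP to B3LYP/6-31G(d)//B3LYP-D3(BJ)/def2-SVP raises the barrier, counted from the separated molecules, by 5.8 kcal/mol. Likewise, in electronic energy in the gas phase, the change from B3LYP-D3(BJ)/def2-SVP to PBE0-D3(BJ)/def2-TZVP//B3LYP-D3(BJ)/def2-SVP raises the barrier, counted from the separated molecules, by 2.5 kcal/mol.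

What does a continuum medium do to the climb? Toluene comes first: the barrier, counted from the separated molecules, moves by 0.8 kcal/mol on the way from the gas phase into a conductor-like polarizable continuum model of toluene, at B3LYP-D3(BJ)/def2-SVP, in electronic energy: the two values count as about the same, and the barrier, counted from the separated molecules, falls by 1.5 kcal/mol on the way from the gas phase into the SMD (solvation model based on density) continuum model of toluene, at B3LYP-D3(BJ)/def2-SVP, in electronic energy. Then acetonitrile: the barrier, counted from the separated molecules, falls by 1.6 kcal/mol on the way from the gas phase into a conductor-like polarizable continuum model of acetonitrile, at B3LYP-D3(BJ)/def2-SVP, in electronic energy, and the barrier, counted from the separated molecules, falls by 3.0 kcal/mol on the way from the gas phase into the SMD (solvation model based on density) continuum model of acetonitrile, at B3LYP-D3(BJ)/def2-SVP, in electronic energy.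

Where does the step lead? The step ends in a reaction energy that comes to -18.7 kcal/mol between the separate, relaxed molecules of the two sides, in electronic energy at ωB97M-V/def2-TZVP//B3LYP-D3(BJ)/def2-SVP in the gas phase. The blind forecast of -31.0 kcal/mol for the reaction energy in electronic energy between the separate, relaxed molecules of the two sides at ωB97M-V/def2-TZVP//B3LYP-D3(BJ)/def2-SVP in the gas phase lies 12.3 kcal/mol under the calculated value. It also brings a reaction energy that comes to -12.7 kcal/mol between the minima at the two ends of the path, in electronic energy at ωB97M-V/def2-TZVP//B3LYP-D3(BJ)/def2-SVP in the gas phase. It likewise carries a reaction energy that comes to -6.2 kcal/mol between the minima at the two ends of the path, in electronic energy at B3LYP-D3(BJ)/def2-SVP in the gas phase.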